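`C=[C:6]([C:7](=O)O)/[CH:1]=[N:9]/N`

The ring on our board has four atoms at the saddle point, C6, C1, N9 and C7, and the step that passes through it is `C=[C:6]([C:7](=O)O)/[CH:1]=[N:9]/N>>C=[C:6]=[CH:1][N:9](N)[C:7](=O)O`. Let us read the two sides slowly. On the left, C7 is the carbon of the carboxyl group, and it is bonded to C6. C6 also carries a methylene end through a double bond and is joined to C1 by a single bond. C1 is double-bonded to N9, and N9 bears an amino group. On the right, the carboxyl carbon is bonded to N9, beside the amino group, and C6 has double bonds to both of its neighbours. We can name the changes straight from the drawing. C7-N9 forms and C7-C6 breaks, which moves the carboxyl group from carbon to nitrogen. C6-C1 rises to a double bond, and C1-N9 drops to a single bond.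

The saddle point and the minima on both sides are optimised at B3LYP-D3(BJ)/def2-SVP in the gas phase, and every other level we use here is a single point on those geometries. Three questions go up on the board. How high is the barrier at the geometry's own level? What do the other levels give for it? And how far does each of them stand from the geometry's own level?

Energies are given in electronic energy at B3LYP-D3(BJ)/def2-SVP in the gas phase, unless something else is named, and a barrier is counted from the minimum at the reactant end of the path. We start where the geometries were found, with a barrier in electronic energy above the minimum at the reactant end of the path at B3LYP-D3(BJ)/def2-SVP in the gas phase that comes to 69.5 kcal/mol. Beneath it we write a barrier in electronic energy above the minimum at the reactant end of the path at B3LYP/def2-SVP//B3LYP-D3(BJ)/def2-SVP in the gas phase that comes to 69.7 kcal/mol. The next line on our list holds a barrier in electronic energy above the minimum at the reactant end of the path at M06-2X/def2-TZVP//B3LYP-D3(BJ)/def2-SVP in the gas phase that comes to 71.5 kcal/mol. The list closes with a barrier in electronic energy above the minimum at the reactant end of the path at ωB97M-V/def2-TZVP//B3LYP-D3(BJ)/def2-SVP in the gas phase that comes to 71.0 kcal/mol.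

What about the far end of the path? We begin again with the geometry's own level, which gives a reaction energy in electronic energy between the minima at the two ends of the path at B3LYP-D3(BJ)/def2-SVP in the gas phase that comes to 19.6 kcal/mol. Beneath it goes a reaction energy in electronic energy between the minima at the two ends of the path at B3LYP/def2-SVP//B3LYP-D3(BJ)/def2-SVP in the gas phase that comes to 19.5 kcal/mol. Then we add a reaction energy in electronic energy between the minima at the two ends of the path at M06-2X/def2-TZVP//B3LYP-D3(BJ)/def2-SVP in the gas phase that comes to 17.3 kcal/mol. The column ends with a reaction energy in electronic energy between the minima at the two ends of the path at ωB97M-V/def2-TZVP//B3LYP-D3(BJ)/def2-SVP in the gas phase that comes to 18.6 kcal/mol.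

Now we return to the barriers and take the levels in the same order. What does the dispersion term do here? In the calculation, at B3LYP-D3(BJ)/def2-SVP, in electronic energy, the D3(BJ) dispersion term moves the barrier, counted from the minimum at the reactant end of the path, by 0.3 kcal/mol, which counts as about the same. We turn to the next entry: going from B3LYP-D3(BJ)/def2-SVP to M06-2X/def2-TZVP//B3LYP-D3(BJ)/def2-SVP, in electronic energy in the gas phase, raises the barrier, counted from the minimum at the reactant end of the path, by 2.0 kcal/mol. And for the final entry on the board, going from B3LYP-D3(BJ)/def2-SVP to ωB97M-V/def2-TZVP//B3LYP-D3(BJ)/def2-SVP, in electronic energy in the gas phase, raises the barrier, counted from the minimum at the reactant end of the path, by 1.5 kcal/mol.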